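What happens to this molecule along its reaction path, and how high does the climb go?

Start with the drawing: `CS[C:3](=[S:8])[O:9][CH2:4][CH2:2]C(F)(F)C(F)(F)F>>CS[C:3]([SH:8])=[O:9].FC(F)(F)C(F)(F)[CH:2]=[CH2:4]`. C3 carries a methylthio group, the doubly bonded S8 and the singly bonded O9. O9 leads on to the methylene carbon C4. C4 is joined to C2, which bears H2, a second hydrogen and the pentafluoroethyl group.

As drawn, from left to right, this step is a Chugaev elimination.

Now read off the drawn bonds. H2-S8 forms, while H2-C2 and C4-O9 break. C2-C4 gains double-bond character, O9-C3 rises to a double bond and C3-S8 drops to a single bond. At the transition state S8, C3, O9, C4, C2 and H2 form a ring of six atoms.

The forecaster reasoned that with no charge at either end the step would pass through one transition state in one stage. It reasoned that the pull of the pentafluoroethyl group would make H2 more acidic, so that the change in H2-C2 should come before the change in H2-S8. The forecaster pictured a transition state roughly midway between reactant and product. The forecaster assumed that the more acidic H2 should trim the barrier somewhat, and that the ring should still hold it up.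

Two conventions come next. By bond order is meant the Wiberg bond order in the IAO basis, by charge the IAO charge. Barriers are counted from the minimum at the reactant end of the path; unless something else is named they are given in electronic energy, in the gas phase, at B3LYP-D3(BJ)/def2-SVP.

Where does the transition state lie? The transition state comes at 54% of the stretch of the path in which the bonds change. Now take the three bonds H2-S8, H2-C2 and C4-O9: at 54% of the stretch of the path in which the bonds change the electronic energy at B3LYP-D3(BJ)/def2-SVP in the gas phase is 40.1 kcal/mol above the minimum at the reactant end of the path, with H2-S8 at 1.70 Å (bond order 0.42), H2-C2 at 1.31 Å (0.49), C4-O9 at 1.99 Å (0.37).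

Next, the height of this saddle point. The calculation gives a barrier in electronic energy above the minimum at the reactant end of the path at ωB97M-V/def2-TZVP//B3LYP-D3(BJ)/def2-SVP in the gas phase that comes to 44.6 kcal/mol. Beside it stands a barrier in electronic energy above the minimum at the reactant end of the path at B3LYP-D3(BJ)/def2-SVP in the gas phase that comes to 40.1 kcal/mol. The blind forecast of 35.0 kcal/mol for the barrier in electronic energy above the minimum at the reactant end of the path at B3LYP-D3(BJ)/def2-SVP in the gas phase lies 5.1 kcal/mol under the calculated value.

Turning to the placing of the saddle point, the blind forecast that the transition state would be central holds: judged by how far the bond changes have come at the transition state, 50% on average (under 40% early, over 60% late), the transition state is central; the per cent of the stretch says where it lies on the way, which is another measure.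

Do H2-C2 and H2-S8 change one after the other? H2-C2 and H2-S8 are about equally far along at the transition state. H2-C2 reaches half of its change at 55% of the stretch of the path in which the bonds change, and H2-S8 reaches half of its change at 56% of that stretch. The blind forecast that H2-C2 would change before H2-S8 along the path stays open: the calculation does not settle it.

The forecast that the path would run in one stage holds: the path has a single stage.

Follow H2, S8 and C4-O9 onward to one more point: at 95% of the stretch of the path in which the bonds change the electronic energy at B3LYP-D3(BJ)/def2-SVP in the gas phase is 24.4 kcal/mol above the minimum at the reactant end of the path, with H2-S8 at 1.35 Å (bond order 0.91), H2-C2 at 1.95 Å (0.05), C4-O9 at 2.29 Å (0.07). The point at 95% of that stretch is not the path's end: its energy stands 12.3 kcal/mol above the minimum at the product end of the path. The step carries a 12.1 kcal/mol reaction energy in electronic energy between the minima at the two ends of the path at B3LYP-D3(BJ)/def2-SVP in the gas phase.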